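Which bonds change in `[CH2:8]=[N+:5]=[N-:2].C1COC([C:3]#[N:7])O1>>C1COC([C:3]2=[N:7][N:2]=[N:5][CH2:8]2)O1`, and what correction belongs to the barrier of this step within its class?

At the saddle point the reacting atoms C8, N5, N2, N7 and C3 form a ring of five atoms, and every bond that changes lies in that ring. The step drawn here, read from left to right, is a 1,3-dipolar cycloaddition of a diazo compound to a nitrile.

The diazo compound `[CH2:8]=[N+:5]=[N-:2]` is a chain of three heavy atoms. Its carbon, C8, bears two hydrogens and is double-bonded to N5. N5 carries the positive formal charge, stands between C8 and N2, and is double-bonded to each of them. N2, at the end of the chain, carries the negative formal charge.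

The nitrile `[N:7]#[C:3]C1OCCO1` has C3 triple-bonded to N7, and N7 bears no further group. On its other side C3 is attached to the carbon that lies between the two oxygens of a dioxolane ring. That ring has five atoms, two oxygens and three carbons. Its carbon next to the cyano group bears one hydrogen, and the other two carbons bear two hydrogens each. The dioxolane ring is carried through the step as drawn.

C8 and N2 are the two ends of the diazo chain, and C3 and N7 are the two ends of the triple bond. Two bonds form: C8-C3 joins carbon to carbon, and N2-N7 joins nitrogen to nitrogen. C8-N5 drops to a single bond, and C3-N7 drops to a double bond.

The product `C1COC([C:3]2=[N:7][N:2]=[N:5][CH2:8]2)O1` has a new ring of three nitrogens and two carbons, and it carries no formal charge. C8 is now a methylene group of that ring, and C3 bears the dioxolane ring beside its double bond to N7.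

Counted from the separated molecules; in this class two molecules meet at the saddle point; all at B3LYP-D3(BJ)/def2-SVP in the gas phase, the geometries and harmonic frequencies too. Vibrations keep half a quantum each even at absolute zero: the zero-point energy; its change on the way to the saddle point goes into the barrier. In electronic energy 12.7 kcal/mol, with zero-point energy 14.5 kcal/mol: this reaction's correction comes to +1.8 kcal/mol. 47 reactions counted for the class: a median correction of +1.4 kcal/mol, four in five between +0.9 kcal/mol and +1.8 kcal/mol. Among these reactions a correction of +1.4 kcal/mol brought the electronic barrier to the one with zero-point energy, within a margin of 0.5 kcal/mol, in at least four cases in five. 12.7 kcal/mol plus 1.4 kcal/mol makes 14.1 kcal/mol; computed: 14.5 kcal/mol; the gap, 0.4 kcal/mol, lies inside the margin.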